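Notes to self on the allyl cyanate step `COc1ccc([C@H:8]([CH:3]=[CH2:5])[O:4][C:1]#[N:9])cc1>>COc1ccc(/[CH:8]=[CH:3]/[CH2:5][N:9]=[C:1]=[O:4])cc1`. Start with what the drawing shows. In `COc1ccc([C@H:8]([CH:3]=[CH2:5])[O:4][C:1]#[N:9])cc1` the carbon C8 carries four different things: a hydrogen, the para-methoxyphenyl ring, the vinyl group made of C3 and C5, and the oxygen O4. O4 in turn holds the cyano carbon C1, which is triply bonded to N9. C5 is a terminal methylene end, and N9 is the free end of the cyanate group.

In the product `COc1ccc(/[CH:8]=[CH:3]/[CH2:5][N:9]=[C:1]=[O:4])cc1` nitrogen sits on C5 and the oxygen has left C8. Reading the bonds one by one: N9-C5 forms. O4-C8 breaks. C8-C3 rises to a double bond, now next to the aryl ring. C3-C5 drops to a single bond. C1-O4 rises to a double bond, and the triple bond N9-C1 becomes a double bond, which leaves an isocyanate group on C5. At the saddle point the reacting atoms C8, C3, C5, N9, C1 and O4 form a ring of six atoms.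

The saddle point and the minima on both sides were optimised at B3LYP-D3(BJ)/def2-SVP; every other level is a single point on those structures. How high is the barrier, and how does the number differ from level to level?

Convention before any energy: barriers are counted from the reactant at its lowest located minimum; unless something else is named they are given in electronic energy, in the gas phase, at B3LYP-D3(BJ)/def2-SVP. The geometry's own level yields an 8.9 kcal/mol barrier in electronic energy above the reactant at its lowest located minimum at B3LYP-D3(BJ)/def2-SVP in the gas phase, and next to it stands a reaction energy of -33.5 kcal/mol in electronic energy between the separate, relaxed molecules of the two sides at B3LYP-D3(BJ)/def2-SVP in the gas phase.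

Next the related level without the dispersion term, in another basis set. Here the single points return an 8.2 kcal/mol barrier in electronic energy above the reactant at its lowest located minimum at B3LYP/6-31G(d)//B3LYP-D3(BJ)/def2-SVP in the gas phase. For the shift, going from B3LYP-D3(BJ)/def2-SVP to B3LYP/6-31G(d)//B3LYP-D3(BJ)/def2-SVP, in electronic energy in the gas phase, moves the barrier, counted from the reactant at its lowest located minimum, by 0.7 kcal/mol, which counts as about the same.

Then the two levels of the next family, one basis set after the other. On the def2-SVP side I note a 12.7 kcal/mol barrier in electronic energy above the reactant at its lowest located minimum at PBE0-D3(BJ)/def2-SVP//B3LYP-D3(BJ)/def2-SVP in the gas phase. Against the starting level, going from B3LYP-D3(BJ)/def2-SVP to PBE0-D3(BJ)/def2-SVP//B3LYP-D3(BJ)/def2-SVP, in electronic energy in the gas phase, raises the barrier, counted from the reactant at its lowest located minimum, by 3.7 kcal/mol. With the other basis set comes a 10.0 kcal/mol barrier in electronic energy above the reactant at its lowest located minimum at PBE0-D3(BJ)/def2-TZVP//B3LYP-D3(BJ)/def2-SVP in the gas phase. Here going from B3LYP-D3(BJ)/def2-SVP to PBE0-D3(BJ)/def2-TZVP//B3LYP-D3(BJ)/def2-SVP, in electronic energy in the gas phase, raises the barrier, counted from the reactant at its lowest located minimum, by 1.1 kcal/mol.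

What remains is the range-separated level, with a 13.2 kcal/mol barrier in electronic energy above the reactant at its lowest located minimum at ωB97X-D/def2-TZVP//B3LYP-D3(BJ)/def2-SVP in the gas phase. For my own bookkeeping, going from B3LYP-D3(BJ)/def2-SVP to ωB97X-D/def2-TZVP//B3LYP-D3(BJ)/def2-SVP, in electronic energy in the gas phase, raises the barrier, counted from the reactant at its lowest located minimum, by 4.3 kcal/mol. Outside that comparison, ωB97M-V/def2-TZVP, which benchmarks usually find more accurate, gives this step a barrier of 14.3 kcal/mol and a reaction energy of -27.3 kcal/mol on the same geometries.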